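`Cl[C:5][CH2:1]c1ccc(Br)cc1`

Take the bonds to be made and broken, H1-C5 and H1-C1, and find their atoms in the drawing: `Cl[C:5][CH2:1]c1ccc(Br)cc1>>Cl/[CH:5]=[CH:1]/c1ccc(Br)cc1`. The step drawn here, read from left to right, is a 1,2-shift of hydrogen in a singlet carbene. What do you have on the left? The reactant, `Cl[C:5][CH2:1]c1ccc(Br)cc1`, is a carbene: C5 carries a chlorine atom and C1, and it has no hydrogen at all. C1 is a methylene carbon, bonded to H1, to a second hydrogen and to a benzene ring. That ring bears a bromine atom para to C1. What do you have on the right? The product, `Cl/[CH:5]=[CH:1]/c1ccc(Br)cc1`, is an alkene with C5 and C1 as its two carbons. Which bond is new? H1-C5 forms, and C5 carries the chlorine atom, the former H1 and C1. Which bond is gone? H1-C1 breaks as H1 passes from C1 to C5, and C1 keeps its second hydrogen and the ring. What happens between the two reacting carbons? C1-C5 rises to a double bond. As drawn, the chlorine atom on C5 and the ring on C1 lie trans across that double bond. Both levels are run on one set of geometries, from B3LYP-D3(BJ)/def2-SVP; reaction energies are differences between the reactant and the product, each at its lowest located minimum; electronic energies in the gas phase are used throughout. At M06-2X/def2-TZVP this step's reaction energy is -63.2 kcal/mol; at ωB97M-V/def2-TZVP it is -60.0 kcal/mol: a shift of +3.2 kcal/mol. For this class (117 counted steps), the shift has its median at +2.5 kcal/mol; +1.8 kcal/mol to +3.1 kcal/mol holds eight of ten; this step is among those counted and lies over that span. For a further step of this class, add 2.5 kcal/mol to its reaction energy at M06-2X/def2-TZVP to estimate the one at ωB97M-V/def2-TZVP, with a margin of 0.7 kcal/mol, that span's farthest reach from its median; it is the shift's spread that the margin measures: how near either level comes to the true value is another matter. Worked on this step, -63.2 kcal/mol plus 2.5 kcal/mol makes -60.7 kcal/mol, against -60.0 kcal/mol at ωB97M-V/def2-TZVP; the two values lie 0.7 kcal/mol apart, inside the margin; a step beyond the span's end nearer the median can still lie inside the margin, which is the span's longer side.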